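In `O=c1o[cH:6][cH:1][cH:9][cH:3]1`, C6 carries the ring oxygen and C3 stands next to the carbonyl carbon. In `c1csc([C:4]#[CH:7])c1`, C4 carries the thienyl ring and C7 carries a hydrogen.

What happens to these atoms? The step as drawn is `O=c1o[cH:6][cH:1][cH:9][cH:3]1.c1csc([C:4]#[CH:7])c1>>O=C1O[C@@H:6]2[CH:1]=[CH:9][C@H:3]1[CH:7]=[C:4]2c1cccs1`. As drawn, from left to right, this step is a Diels-Alder reaction of a 2-pyrone with an alkyne. Two bonds form, C3-C7 and C6-C4. In the product, C9-C1 is a double bond, C3-C9 and C1-C6 are single bonds, and C7-C4 is a double bond.

What should such a step cost? The forecaster reasoned that the pyrone ring would give up its conjugation more cheaply than a true arene and less cheaply than an open-chain diene. It reasoned that the alkyne carbons would have to bend. The forecaster expected a barrier above that of a simple diene and alkene and below that of a true arene. The forecaster expected an exothermic reaction, since two strong sigma bonds would form while a triple bond and a weakly conjugated ring would be given up. The bridged frame was expected to give back part of that gain.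

How high is the saddle point? Here energies are given in electronic energy at ωB97M-V/def2-TZVP//B3LYP-D3(BJ)/def2-SVP in the gas phase, unless something else is named, and a barrier is counted from the separated molecules. The calculation finds a barrier in electronic energy above the separated molecules at ωB97M-V/def2-TZVP//B3LYP-D3(BJ)/def2-SVP in the gas phase that comes to 24.1 kcal/mol. The blind forecast of 27.0 kcal/mol for the barrier in electronic energy above the separated molecules at ωB97M-V/def2-TZVP//B3LYP-D3(BJ)/def2-SVP in the gas phase was 2.9 kcal/mol too high.

What does the kind of energy do to that figure? Adding zero-point energy leads to a barrier in electronic energy with zero-point energy above the separated molecules at ωB97M-V/def2-TZVP//B3LYP-D3(BJ)/def2-SVP in the gas phase that comes to 24.7 kcal/mol. Passing to enthalpy, the step shows a barrier in enthalpy above the separated molecules at ωB97M-V/def2-TZVP//B3LYP-D3(BJ)/def2-SVP in the gas phase that comes to 24.4 kcal/mol. The picture changes with free energy: going from electronic energy to free energy (harmonic, 1 atm) at B3LYP-D3(BJ)/def2-SVP in the gas phase raises the barrier, counted from the separated molecules, by 13.1 kcal/mol. At the higher level, the step has a barrier in free energy (harmonic, 1 atm) above the separated molecules at ωB97M-V/def2-TZVP//B3LYP-D3(BJ)/def2-SVP in the gas phase that comes to 37.2 kcal/mol. Treating the low modes after Grimme brings a barrier in free energy (low modes after Grimme, 1 atm) above the separated molecules at ωB97M-V/def2-TZVP//B3LYP-D3(BJ)/def2-SVP in the gas phase that comes to 38.3 kcal/mol.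

Which standard state applies? A standard state names the pressure or concentration at which each species is counted, and for a dissolved species that is a concentration of a mole per litre. On that footing the harmonic treatment yields a barrier in free energy (harmonic, 1 M) above the separated molecules at ωB97M-V/def2-TZVP//B3LYP-D3(BJ)/def2-SVP in the gas phase that comes to 35.3 kcal/mol. The low-mode treatment yields a barrier in free energy (low modes after Grimme, 1 M) above the separated molecules at ωB97M-V/def2-TZVP//B3LYP-D3(BJ)/def2-SVP in the gas phase that comes to 36.4 kcal/mol.

From where is the count taken? The two partners can also start from the complex that they form at the reactant end of the path. From that minimum the saddle point stands at a barrier in electronic energy above the complex of the two partners at ωB97M-V/def2-TZVP//B3LYP-D3(BJ)/def2-SVP in the gas phase that comes to 29.6 kcal/mol. The same start yields a barrier in free energy (harmonic, 1 M) above the complex of the two partners at ωB97M-V/def2-TZVP//B3LYP-D3(BJ)/def2-SVP in the gas phase that comes to 31.7 kcal/mol.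

Where does the step lead? The step carries a -39.4 kcal/mol reaction energy in electronic energy between the separate, relaxed molecules of the two sides at ωB97M-V/def2-TZVP//B3LYP-D3(BJ)/def2-SVP in the gas phase. The blind forecast of -22.0 kcal/mol for the reaction energy in electronic energy between the separate, relaxed molecules of the two sides at ωB97M-V/def2-TZVP//B3LYP-D3(BJ)/def2-SVP in the gas phase was 17.4 kcal/mol too high. The path shows a -33.2 kcal/mol reaction energy in electronic energy between the minima at the two ends of the path at ωB97M-V/def2-TZVP//B3LYP-D3(BJ)/def2-SVP in the gas phase. The path also shows a -28.9 kcal/mol reaction energy in electronic energy between the minima at the two ends of the path at B3LYP-D3(BJ)/def2-SVP in the gas phase.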